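The bonds to be made join `F[C:2]([CH:5]=[CH2:9])=[CH2:3]` to `FC[CH:8]=[O:1]`. C8 is the aldehyde carbon and O1 its oxygen. C3 and C9 are the two methylene ends of the diene: C3 sits on C2, the carbon that bears the fluorine, and C9 sits on C5. On the meta paths C3-C8 and C9-O1 form, as drawn in `F[C:2]([CH:5]=[CH2:9])=[CH2:3].FC[CH:8]=[O:1]>>FC[C@H:8]1[CH2:3][C:2](F)=[CH:5][CH2:9][O:1]1`. On the para paths C9-C8 and C3-O1 form, as drawn in `F[C:2]([CH:5]=[CH2:9])=[CH2:3].FC[CH:8]=[O:1]>>FC[C@H:8]1[CH2:9][CH:5]=[C:2](F)[CH2:3][O:1]1`. In both pairings C8-O1, C2-C3 and C5-C9 drop to single bonds, and C2-C5 rises to a double bond.

How many paths does this fork hold? Each pairing of atoms goes by two names, exo and endo, which makes four paths from the same two molecules. The exo meta path leads to `FC[C@H:8]1[CH2:3][C:2](F)=[CH:5][CH2:9][O:1]1`, the endo para path to `FC[C@H:8]1[CH2:9][CH:5]=[C:2](F)[CH2:3][O:1]1`, the exo para path to `FC[C@@H:8]1[CH2:9][CH:5]=[C:2](F)[CH2:3][O:1]1` and the endo meta path to `FC[C@@H:8]1[CH2:3][C:2](F)=[CH:5][CH2:9][O:1]1`. Within each pairing the exo and endo products are drawn as mirror images, but each path gives both enantiomers. Each product is a six-membered ring closed through O1, with the fluoromethyl group on C8 and the fluorine on C2. Two things stay open: which pairing has the smaller barrier, and how much the choice of exo or endo matters within a pairing.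

How far apart are the reacting atoms at the saddle point? On each path they form a ring of six atoms there. By bond order is meant the Wiberg bond order in the IAO basis, by charge the IAO charge, at B3LYP-D3(BJ)/def2-SVP. The optimised saddle points show 2.01 Å for C3-C8 and 2.11 Å for C9-O1 at the transition state of the exo meta path and 1.99 Å for C9-C8 and 2.08 Å for C3-O1 at the transition state of the endo para path. Beside them stand 2.03 Å for C9-C8 and 2.06 Å for C3-O1 at the transition state of the exo para path and 2.01 Å for C3-C8 and 2.08 Å for C9-O1 at the transition state of the endo meta path. As for the position along the path, the transition state is central in all four paths.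

How high is each barrier? The level is ωB97M-V/def2-TZVP//B3LYP-D3(BJ)/def2-SVP in the gas phase, the energies are given in electronic energy and a barrier is counted from the separated molecules, unless something else is named. In the calculation, in rising order of the barrier in electronic energy above the separated molecules at ωB97M-V/def2-TZVP//B3LYP-D3(BJ)/def2-SVP in the gas phase: the endo meta path, 20.9 kcal/mol; the exo meta path, 22.6 kcal/mol; the endo para path, 25.9 kcal/mol; the exo para path, 27.5 kcal/mol. Within the meta pairing, the endo meta path is favoured over the exo meta path, of the paths computed. As for the gap between those two, the barrier in electronic energy above the separated molecules at ωB97M-V/def2-TZVP//B3LYP-D3(BJ)/def2-SVP in the gas phase of the exo meta path lies 1.7 kcal/mol above that of the endo meta path. Across the two pairings of atoms, the barrier in electronic energy above the separated molecules at ωB97M-V/def2-TZVP//B3LYP-D3(BJ)/def2-SVP in the gas phase of the endo para path lies 5.0 kcal/mol above that of the endo meta path. The series as a whole spans a range of 6.6 kcal/mol between the lowest and the highest value of the barrier in electronic energy above the separated molecules at ωB97M-V/def2-TZVP//B3LYP-D3(BJ)/def2-SVP in the gas phase in the series.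

At the two meta saddle points, which of the new bonds has come further? C3-C8 is further along than C9-O1 at the transition state of the exo meta path. Turning to the other meta path, at the transition state of the endo meta path, C9-O1 is less advanced than C3-C8.

What charge stands on the end of the diene that meets C8? That end is C3 on the meta paths and C9 on the para paths. The meta saddle points show -0.33 e on C3 at the transition state of the exo meta path and -0.33 e on C3 at the transition state of the endo meta path. The para saddle points show -0.27 e on C9 at the transition state of the endo para path and -0.28 e on C9 at the transition state of the exo para path.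

How much energy separates the two sides of each reaction? Computed for each path, in rising order of the reaction energy in electronic energy between the separate, relaxed molecules of the two sides at ωB97M-V/def2-TZVP//B3LYP-D3(BJ)/def2-SVP in the gas phase: the exo meta path, -29.7 kcal/mol, and the endo meta path, -29.5 kcal/mol, about the same; the endo para path, -28.4 kcal/mol, and the exo para path, -28.4 kcal/mol, about the same. The small gap between the meta reaction energies can only come from the conformers computed.

Does the reaction energy go along with the barrier here?

Among the four paths, in every pair that differs in both, the lower barrier in electronic energy above the separated molecules at ωB97M-V/def2-TZVP//B3LYP-D3(BJ)/def2-SVP in the gas phase goes with the lower reaction energy between the separate, relaxed molecules of the two sides; in two further pairs the barrier differs though the reaction energy does not.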